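Student: How close can someone come to the barrier and the transition state of this ring closure from the structures alone?

A good case to try it on. The forecaster thought at once of a four-electron electrocyclic closure. The reactant `C/[CH:8]=[C:1](N)\[C:4](O)=[C:9](/N)O` is an open chain in which C8, C1, C4 and C9 carry two double bonds with a single bond in the middle. C8 bears a methyl group, C1 an amino group, C4 a hydroxyl group, and C9 both an amino and a hydroxyl group. In the product `C[C@@H:8]1[C@:9](N)(O)[C:4](O)=[C:1]1N` these four carbons make up a four-membered ring. C9-C8 forms as the one new bond. C4-C9 drops to a single bond, C1-C8 drops to a single bond, and C4-C1 rises to a double bond. No bond in the drawing is broken outright.

Now the reasoning toward the barrier. The forecaster reasoned that the price would lie in giving up conjugation, in building the small ring and in twisting the two chain ends. It thought that the amino and hydroxyl groups should stabilize the open chain through conjugation. It expected the lone pairs at C9 to fall out of that conjugation once C9 is saturated. The forecaster argued that the donor groups at the chain ends could soften the cost of the twisting. From this balance it expected a closure that costs energy, and it guessed a barrier somewhat under that of an unsubstituted diene.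

On the look of the transition state, the forecaster reasoned that an energy-consuming step toward a small ring should have a saddle point like the product. It pictured the chain ends as already rotated and pyramidal, and it expected the new bond to be still long there. Its guess was therefore a late transition state.

Then the calculation. It finds a saddle point in which the reacting atoms form a ring of four, with a single imaginary frequency of 357i cm-1, and along the path the bonds change in one stage. The geometry shows C9-C8 at 2.28 Å at the transition state, and the finished ring has C9-C8 at 1.61 Å at the product end of the path.

To judge how far the bonds have moved we need a convention: charges are IAO charges and bond orders are Wiberg bond orders in the IAO basis, at B3LYP-D3(BJ)/def2-SVP. The calculation gives a C9-C8 bond order of 0.41 at the transition state, and C9-C8 has made 43% of its change in bond order. Around the ring it gives a C4-C9 bond order of 1.15, a C4-C1 bond order of 1.46 and a C1-C8 bond order of 1.23. For the two chain ends, the calculation gives a charge of 0.29 e on C9 at the reactant end of the path and a charge of -0.24 e on C8. At the saddle point it gives a charge of 0.32 e on C9 at the transition state and a charge of -0.26 e on C8.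

Now the energies, and again a convention comes in: what follows is electronic energy at ωB97M-V/def2-TZVP on geometries from B3LYP-D3(BJ)/def2-SVP in the gas phase wherever nothing else is named, with each barrier counted from the minimum at the reactant end of the path. For the climb the calculation gives a 43.4 kcal/mol barrier in electronic energy above the minimum at the reactant end of the path at ωB97M-V/def2-TZVP//B3LYP-D3(BJ)/def2-SVP in the gas phase. For the whole step it gives a reaction energy of 12.0 kcal/mol in electronic energy between the minima at the two ends of the path at ωB97M-V/def2-TZVP//B3LYP-D3(BJ)/def2-SVP in the gas phase.

That leaves your question, item by item. On the length of the new bond, the blind forecast of 2.15 Å for C9-C8 at the transition state came out 0.13 Å too short, which counts as a hit. On the place of the saddle point along the path, the blind forecast that the transition state would be late does not hold: the transition state is central. On the height of the climb, the blind forecast of 38.0 kcal/mol for the barrier in electronic energy above the minimum at the reactant end of the path at ωB97M-V/def2-TZVP//B3LYP-D3(BJ)/def2-SVP in the gas phase came out 5.4 kcal/mol too low.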